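What happens to the bonds in this step, and what is each reacting atom attached to at the end: `COC(=O)[C:3](C#N)=[N+:8]=[N-:1].CC(=O)O[CH:6]=[CH2:4]>>COC(=O)[C@:3]1(C#N)[N:8]=[N:1][C@H:6](OC(C)=O)[CH2:4]1`?

Two bonds have to be made, C3-C4 and N1-C6, and none has to be broken outright: C3-N8 drops to a single bond, and C4-C6 drops to a single bond. As drawn, from left to right, this step is a 1,3-dipolar cycloaddition of a diazo compound to an alkene.

The left side holds two molecules. One is the diazo compound, whose carbon C3 bears a methyl ester group and a cyano group. N8 is bonded to C3, and N1 stands at the end of the chain; N8 carries the formal positive charge and N1 the formal negative one. The other molecule is vinyl acetate, with C6 and C4 as its two alkene carbons. C6 carries one hydrogen and the oxygen of the acetate group, and C4 is the methylene end.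

The right side holds one molecule, a five-membered ring of C3, N8, N1, C6 and C4, with a double bond between N8 and N1 and no formal charges. C3 now has four neighbours, none of them hydrogen: N8, C4, the ester carbon and the cyano carbon. C6 is bonded to N1, C4, the acetate oxygen and its hydrogen. C4 stands between C3 and C6 as the methylene group of the ring. C3 and C6 are both drawn as stereocentres in the product, each with a defined configuration.

Each reaction energy is taken between the separate, relaxed molecules of the two sides; all energies are electronic energies in the gas phase; one set of geometries, optimised at B3LYP-D3(BJ)/def2-SVP, serves both levels. The reaction energy of this step is -15.9 kcal/mol at B3LYP/def2-SVP, -22.6 kcal/mol at B3LYP-D3(BJ)/def2-SVP: a shift of -6.7 kcal/mol. For this class (719 counted steps), the median shift is -7.8 kcal/mol, with eight of ten between -9.7 kcal/mol and -6.3 kcal/mol; among those counted, this step lies inside that span. Given a further step of the class, the reaction energy at B3LYP-D3(BJ)/def2-SVP is estimated as the one at B3LYP/def2-SVP less 7.8 kcal/mol, allowing 1.9 kcal/mol, as far as that span reaches from the median; that margin is on the change of level alone. Applied to this step, the rule turns -15.9 kcal/mol into -23.7 kcal/mol (less 7.8 kcal/mol); at B3LYP-D3(BJ)/def2-SVP the calculation gives -22.6 kcal/mol, a gap of 1.1 kcal/mol, inside the margin.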